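Let us begin with what stands on the board: the azide `COC(=O)[N:8]=[N+:4]=[N-:5]` and the alkene `C1CC([CH:9]=[CH2:1])C1`. The ester group sits on N8, at one end of the azide chain. N4 is the middle nitrogen, and N5, at the other end, carries no group at all. In the alkene the cyclobutyl ring sits on C9, and C1 is a bare methylene end. We can join these four termini in two ways, and in each of them two new bonds form.

Here is one way: `COC(=O)[N:8]=[N+:4]=[N-:5].C1CC([CH:9]=[CH2:1])C1>>COC(=O)[N:8]1[N:4]=[N:5][C@H:9](C2CCC2)[CH2:1]1`. N8-C1 forms and N5-C9 forms. That places the substituted carbon at the terminal nitrogen. Here is the other: `COC(=O)[N:8]=[N+:4]=[N-:5].C1CC([CH:9]=[CH2:1])C1>>COC(=O)[N:8]1[N:4]=[N:5][CH2:1][C@H:9]1C1CCC1`. N8-C9 forms and N5-C1 forms. That places the substituted carbon at the substituted nitrogen. On both drawings C1-C9 drops to a single bond, N8-N4 drops to a single bond, and the product is a ring of five atoms. We name the paths accordingly: the substituted carbon at terminal nitrogen path and the substituted carbon at substituted nitrogen path.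

What would one expect from the drawings alone? A forecaster saw only these structures. The forecaster reasoned that the ester group would make the azide electron poor and that the alkyl ring would make the alkene mildly electron rich. It reasoned that the decisive pairing would be the filled orbital of the alkene with the empty orbital of the azide. The forecaster thought that the filled orbital would be larger at C1 and that the empty one would be larger at N5. That pairing would join C1 with N5 and C9 with N8. C9 was thought to be the carbon best able to carry developing positive character. Against that, the forecaster judged that the cyclobutyl ring beside the ester group on N8 would exact a price. The forecaster expected that the electronic preference would outweigh that price by a small margin, and that the substituted carbon at substituted nitrogen path would have the lower barrier.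

The setting, unless another is named: electronic energy, ωB97M-V/def2-TZVP//B3LYP-D3(BJ)/def2-SVP, the gas phase, with a barrier measured from the separated molecules. As for the order of the two barriers, the blind forecast that the substituted carbon at substituted nitrogen path would have the lower barrier holds: the barrier in electronic energy above the separated molecules at ωB97M-V/def2-TZVP//B3LYP-D3(BJ)/def2-SVP in the gas phase on the substituted carbon at substituted nitrogen path, 19.1 kcal/mol, is lower than that on the substituted carbon at terminal nitrogen path, 20.5 kcal/mol. The blind forecast of 1.5 kcal/mol for the gap by which the substituted carbon at substituted nitrogen path would lie below the other, both barriers taken in electronic energy above the separated molecules at ωB97M-V/def2-TZVP//B3LYP-D3(BJ)/def2-SVP in the gas phase, came out 0.1 kcal/mol too large, which counts as a hit.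

Now we walk each path to its saddle point, where the reacting atoms stand in a ring of five atoms on either path. To say how far a bond has come we need a yardstick: the bond orders are of Wiberg's kind, in the IAO basis, at B3LYP-D3(BJ)/def2-SVP.

Take the pairing of C1 with N8 and C9 with N5. Here N8-C1 at the transition state of the substituted carbon at terminal nitrogen path, 2.16 Å, and N5-C9, 2.16 Å, are about the same. N8-C1 stands at 32% of its change in bond order at the transition state of the substituted carbon at terminal nitrogen path, and N5-C9 stands at 35% of its change in bond order.

Now the other pairing, C9 with N8 and C1 with N5. Here N8-C9 at the transition state of the substituted carbon at substituted nitrogen path, 2.22 Å, is longer than N5-C1, 2.10 Å. N8-C9 stands at 29% of its change in bond order at the transition state of the substituted carbon at substituted nitrogen path, and N5-C1 stands at 39% of its change in bond order.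

Where do these two saddle points stand along their paths? The transition state is early in both paths. At the product end, with the ring closed, the reaction energy in electronic energy between the separate, relaxed molecules of the two sides at ωB97M-V/def2-TZVP//B3LYP-D3(BJ)/def2-SVP in the gas phase on the substituted carbon at substituted nitrogen path, -32.8 kcal/mol, and that on the substituted carbon at terminal nitrogen path, -33.0 kcal/mol, are about the same.

We come back to the two saddle points and set them side by side. The substituted carbon at substituted nitrogen path is favoured over the substituted carbon at terminal nitrogen path, of the paths computed. In the calculation, the barrier in electronic energy above the separated molecules at ωB97M-V/def2-TZVP//B3LYP-D3(BJ)/def2-SVP in the gas phase of the substituted carbon at terminal nitrogen path lies 1.4 kcal/mol above that of the substituted carbon at substituted nitrogen path. The method that built the geometries has barriers of its own, and there the barrier in electronic energy above the separated molecules at B3LYP-D3(BJ)/def2-SVP in the gas phase on the substituted carbon at substituted nitrogen path, 11.6 kcal/mol, is lower than that on the substituted carbon at terminal nitrogen path, 13.2 kcal/mol.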